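To begin, we look at what hangs on the ring: `CO[C:1]1=[C:9](O[Si](C)(C)C)[CH2:6][O:5][C:2](=O)[CH2:8]1>>CO[C:1]([C:9](O[Si](C)(C)C)=[CH2:6])=[CH2:8].O=[C:2]=[O:5]`. The left side is a six-membered ring. C1 carries a methoxy group and C9 carries a trimethylsiloxy group, and these two carbons share the ring double bond. Next to C9 stands the methylene carbon C6, which is bonded to the ester oxygen O5. Next to C1 stands the methylene carbon C8, which is bonded to the carbonyl carbon C2. O5 and C2 are the ester link in the ring. On the right we find a diene with both oxygen groups on its inner carbons, and carbon dioxide beside it.

Reading across the arrow, C8-C2 breaks and C6-O5 breaks. C8-C1 rises to a double bond, C9-C6 rises to a double bond, O5-C2 rises to a double bond, and C1-C9 drops to a single bond.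

The step drawn here, read from left to right, is a retro-hetero-Diels-Alder loss of carbon dioxide from a 3,6-dihydro-2-pyranone to a diene.

The blind forecaster reasoned that the electrons would shift around the ring in one cyclic motion. It thought that breaking a carbon-carbon single bond and an ester carbon-oxygen bond in one step would be demanding. It argued that the two oxygen groups should help the shift begin and should lower the climb a little. The forecaster reasoned that two strong single bonds would be traded for a new carbon-carbon pi bond and the strong second pi bond of carbon dioxide. It judged that the step would be uphill, and it expected the substituted diene to take some of the edge off.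

For the height of the climb we fix the count: barriers are counted from the reactant at its lowest located minimum; unless something else is named they are given in electronic energy, in the gas phase, at ωB97M-V/def2-TZVP//B3LYP-D3(BJ)/def2-SVP. The calculation finds a 34.8 kcal/mol barrier in electronic energy above the reactant at its lowest located minimum at ωB97M-V/def2-TZVP//B3LYP-D3(BJ)/def2-SVP in the gas phase. The blind forecast of 38.0 kcal/mol for the barrier in electronic energy above the reactant at its lowest located minimum at ωB97M-V/def2-TZVP//B3LYP-D3(BJ)/def2-SVP in the gas phase lies 3.2 kcal/mol over the calculated value.

Next we move the zero of the count to the end of the path itself. There we have a 34.8 kcal/mol barrier in electronic energy above the minimum at the reactant end of the path at ωB97M-V/def2-TZVP//B3LYP-D3(BJ)/def2-SVP in the gas phase.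

Now the level of theory. Keeping the structures of the saddle point and of the minima on both sides as B3LYP-D3(BJ)/def2-SVP gave them, the barrier in electronic energy above the reactant at its lowest located minimum in the gas phase is 30.3 kcal/mol at B3LYP-D3(BJ)/def2-SVP, 36.9 kcal/mol at M06-2X/def2-TZVP, 32.6 kcal/mol at PBE0-D3(BJ)/def2-TZVP, 37.1 kcal/mol at ωB97X-D/def2-SVP and 34.8 kcal/mol at ωB97M-V/def2-TZVP. We take the shifts one at a time on the board. For the first, going from B3LYP-D3(BJ)/def2-SVP to PBE0-D3(BJ)/def2-TZVP//B3LYP-D3(BJ)/def2-SVP, in electronic energy in the gas phase, raises the barrier, counted from the reactant at its lowest located minimum, by 2.3 kcal/mol. Next on the board, going from B3LYP-D3(BJ)/def2-SVP to M06-2X/def2-TZVP//B3LYP-D3(BJ)/def2-SVP, in electronic energy in the gas phase, raises the barrier, counted from the reactant at its lowest located minimum, by 6.6 kcal/mol. And for the third, going from B3LYP-D3(BJ)/def2-SVP to ωB97X-D/def2-SVP//B3LYP-D3(BJ)/def2-SVP, in electronic energy in the gas phase, raises the barrier, counted from the reactant at its lowest located minimum, by 6.8 kcal/mol.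

We end with where the step leads. The path shows a reaction energy in electronic energy between the minima at the two ends of the path at ωB97M-V/def2-TZVP//B3LYP-D3(BJ)/def2-SVP in the gas phase that comes to -5.1 kcal/mol. We also note a reaction energy in electronic energy between the minima at the two ends of the path at B3LYP-D3(BJ)/def2-SVP in the gas phase that comes to -5.0 kcal/mol. The board then takes a reaction energy in electronic energy between the separate, relaxed molecules of the two sides at ωB97M-V/def2-TZVP//B3LYP-D3(BJ)/def2-SVP in the gas phase that comes to -3.5 kcal/mol. The blind forecast of 8.0 kcal/mol for the reaction energy in electronic energy between the separate, relaxed molecules of the two sides at ωB97M-V/def2-TZVP//B3LYP-D3(BJ)/def2-SVP in the gas phase lies 11.5 kcal/mol over the calculated value.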